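`CC(=O)c1ccc(/[C:6](=[CH:7]/[CH:1]=[N:3]/C)[CH3:4])cc1`

The question is what the group on C6 does to the barrier of one hydrogen shift. For the 4-acetylphenyl member the step is drawn as `CC(=O)c1ccc(/[C:6](=[CH:7]/[CH:1]=[N:3]/C)[CH3:4])cc1>>CC(=O)c1ccc([C:6](/[CH:7]=[CH:1]\[NH:3]C)=[CH2:4])cc1`. C6 carries the 4-acetylphenyl group, the methyl carbon C4 and a double bond to C7. The nitro member, `C/[N:3]=[CH:1]/[CH:7]=[C:6](\[CH3:4])[N+](=O)[O-]`, has a nitro group in that place and is otherwise alike. The varied group therefore sits on C6, next to C4, the carbon that gives up H4, and N3, which receives H4, stands at the other end of the chain through C7 and C1. H4-C4 breaks and H4-N3 forms. Along the chain, C4-C6 rises to a double bond, C6-C7 drops to a single bond, C7-C1 rises to a double bond and C1-N3 drops to a single bond.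

From the structures one would expect both groups to withdraw electrons from C6. The forecaster reasoned that the nitro group would pull directly on C6. This pull should polarize H4-C4 and should stabilize the negative character building on the carbon framework at the transition state. The forecaster thought the 4-acetylphenyl group would withdraw only through its ring, with a diluted effect. The forecaster mistakenly expected the nitro product to relay the nitrogen lone pair through C1, C7 and C6 into the nitro group, with part of that relay already present at the transition state; in fact the lone pair in the product reaches C7 and C4, but not a group on C6, which is cross-conjugated. On that mistaken premise, the 4-acetylphenyl group should offer only a weaker version of the relay. The forecaster concluded that the nitro member would have the lower barrier, and it guessed a figure for the gap.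

Energies are given in electronic energy at ωB97M-V/def2-TZVP//B3LYP-D3(BJ)/def2-SVP in the gas phase and a barrier is counted from the reactant at its lowest located minimum, unless something else is named. On the direction of the effect: the blind forecast that the nitro member would have the lower barrier does not hold: the barrier in electronic energy above the reactant at its lowest located minimum at ωB97M-V/def2-TZVP//B3LYP-D3(BJ)/def2-SVP in the gas phase for the nitro member, 31.0 kcal/mol, is higher than that for the 4-acetylphenyl member, 27.9 kcal/mol. The blind forecast of 3.0 kcal/mol for the gap by which the nitro member would lie below the other, both barriers taken in electronic energy above the reactant at its lowest located minimum at ωB97M-V/def2-TZVP//B3LYP-D3(BJ)/def2-SVP in the gas phase, came out 6.1 kcal/mol too large. Set side by side, the barrier in electronic energy above the reactant at its lowest located minimum at ωB97M-V/def2-TZVP//B3LYP-D3(BJ)/def2-SVP in the gas phase of the 4-acetylphenyl member lies 3.1 kcal/mol below that of the nitro member.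

Now the transition states. By bond order is meant the Wiberg bond order in the IAO basis, by charge the IAO charge, at B3LYP-D3(BJ)/def2-SVP. C4 stands next to the changed group, and the two bonds to ask about are H4-C4 and H4-N3. H4-C4 and H4-N3 are about equally far along at the transition state of the 4-acetylphenyl member, and at the transition state of the nitro member, H4-C4 and H4-N3 are about equally far along. As for the place of the saddle point on the path, the transition state is central in both members. Across the reacting atoms, the two members are about the same in the mean share of their change in bond order that the two forming and breaking bonds have made, the charge on H4, the charge on C4 and the synchronicity, all at the transition state. N3, at the receiving end of the chain, carries a charge of -0.26 e on N3 at the transition state of the 4-acetylphenyl member, beside a charge of -0.24 e on N3 at the transition state of the nitro member.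

The step ends at `C=C(/C=C\NC)c1ccc(C(C)=O)cc1` in one member and at `C=C(/C=C\NC)[N+](=O)[O-]` in the other. For these end points, the reaction energy in electronic energy between the reactant and the product, each at its lowest located minimum at ωB97M-V/def2-TZVP//B3LYP-D3(BJ)/def2-SVP in the gas phase for the nitro member, 6.3 kcal/mol, is higher than that for the 4-acetylphenyl member, 2.4 kcal/mol. For the method of the geometries, the barrier in electronic energy above the reactant at its lowest located minimum at B3LYP-D3(BJ)/def2-SVP in the gas phase for the nitro member, 26.5 kcal/mol, is higher than that for the 4-acetylphenyl member, 24.6 kcal/mol.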